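Bonds to make and break, read off the drawn step `[O-][N+](=O)[c:7]1[cH:6][c:4](S(N2CCc3c2cccc3)(=O)=O)ccc1.[CH3:1]>>C1=CC=[C:7]([N+]([O-])=O)[C@@H:6]([CH3:1])[C:4]1S(=O)(N1c2ccccc2CC1)=O`: C6-C1 forms, and no bond breaks. The drawing shows an addition of a small carbon radical to a carbon of a six-membered aromatic ring.

C1 is the carbon of the methyl radical. C6 is the ring carbon of the substrate that carries a hydrogen, and it is bonded to C4 and C7. C7 bears the nitro group. C4 bears the sulfonyl group, whose sulfur is bonded to the nitrogen of a five-membered ring fused to a benzene ring. Each ring neighbour of C6 therefore carries a substituent, and the two substituents are different.

Two ring bonds change as well. In the drawn product, C4-C6 turns into a single bond, and C7-C6 turns into a single bond. C6 there has four single bonds: to C1, C4, C7 and its hydrogen. C4 is drawn with an unpaired electron, C7 is drawn with a double bond to its other ring neighbour, and one further double bond stands in the ring.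

Note to self, three things to pin down: the lengths of the three bonds, the height of the barrier, and where the step finishes.

Do the two ring bonds differ in the reactant, with different groups on C4 and C7? The calculation yields C4-C6 measuring 1.39 Å at the reactant end of the path and a C7-C6 distance of 1.38 Å at the reactant end.

Now the transition state: how far apart are C6 and C1, and what do the two ring bonds look like there? The computed structure has C6-C1 measuring 2.25 Å at the transition state, alongside a C4-C6 distance of 1.41 Å in the transition state and a C7-C6 distance of 1.40 Å in the transition structure.

And the product? Its computed structure has C6-C1 of length 1.55 Å at the path's product end, alongside a C4-C6 distance of 1.50 Å at the end of the path and a C7-C6 distance of 1.49 Å in the path's last minimum.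

On to the energies: counting starts at the separated molecules, in gas-phase electronic energy, unless said otherwise. Both energies and geometries were obtained with a neural network potential, OrbMol v2.

How high is the climb? The calculation gives the step a 3.7 kcal/mol barrier. The path was traced from one starting conformer.

And where does the step finish? The two sides are separated by a reaction energy of -22.0 kcal/mol between the separate, relaxed molecules of both sides. The potential approximates ωB97M-V in def2-TZVPD. A shift fitted to DFT on like steps raised the energy of the separated reactants by four tenths of a kcal/mol.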